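Here is the step on the board: `C[C:3](=O)[O:7][C@H:9](C)[O:6]O>>C[CH:9]=[O:7].C[C:3](=O)[O:6]O`. What sits on the reacting atoms as drawn? C3 is the carbonyl carbon of an acetyl group, so it bears a methyl group and a doubly bound oxygen, and O7 is the ester oxygen that ties it to C9. C9 is a stereocentre and carries a methyl group, one hydrogen, O7 and O6. O6 is the inner oxygen of a hydroperoxy group, and the outer oxygen of that group holds the hydrogen. A carbon-oxygen bond forms, two carbon-oxygen bonds break and a carbon-oxygen single bond becomes a double bond: this pattern the step shares with the other members of its class, steps that start from one molecule, all from two public data sets, all recomputed at one level. The class takes in which changing bonds share an atom and leaves out all else in a structure; in size the members go up to 10 non-hydrogen atoms. Now take the labels one at a time. You have a single molecule, an ester with a hydroperoxy group on its alkoxy carbon. What happens at the acetyl carbon? C3-O7 breaks and C3-O6 forms in the same step. And at C9? C9-O6 breaks and C9-O7 rises to a double bond. Which atoms make up the ring at the saddle point? C3, O7, C9 and O6, a ring of four reacting atoms. What do you have at the product end? Two molecules. One is acetaldehyde, where C9, a stereocentre no longer, bears its methyl group, its hydrogen and the carbonyl oxygen O7. The other is peracetic acid, with the acetyl group now on O6. The two barriers told here count from the minimum at the reactant end of the path; in this class one molecule passes through the saddle point; all at B3LYP-D3(BJ)/def2-SVP, geometries and harmonic frequencies too, as an ideal gas at 298.15 K and 1 atm. A free energy of activation holds more than the electronic barrier: the changes in zero-point energy and thermal enthalpy, and the entropy change times minus the temperature. In electronic energy the barrier is 50.9 kcal/mol, in free energy 49.1 kcal/mol: this step's correction comes to -1.8 kcal/mol. Counted over 110 of the class's steps, the correction has a median of -2.1 kcal/mol; the middle four fifths reach from -3.4 kcal/mol to -0.9 kcal/mol; the step told here lies inside that range. With only the electronic barrier of a further step in hand: take off 2.1 kcal/mol, keep 1.3 kcal/mol as margin; at least four of five counted steps lay inside. For this step the median correction gives 48.8 kcal/mol, the computed barrier 49.1 kcal/mol: a gap of 0.3 kcal/mol, inside the margin.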